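Start with what the forecaster could see, and what it had to do without. It had the two drawn molecules, the product, the list of bonds that change, and the question. It had no geometry, no energy, no orbital of the calculation. You are in the same seat for the next few minutes.

What is on the page? Partner A is `[CH2-:2][N+:5]#[C:9]CC`, which bears C2, N5 and C9, and partner B is `N#C[C:3]#[C:1]C#N`, which bears C1 and C3. In partner A a methylene carbon with a formal negative charge, C2, is joined to a nitrogen with a formal positive charge, N5, and N5 is drawn with a triple bond to C9, which bears an ethyl group. In partner B the triple bond C3-C1 carries a cyano group at each end. The whole change reads `CC[C:9]#[N+:5][CH2-:2].N#C[C:3]#[C:1]C#N>>CC[C:9]1=[N:5][CH2:2][C:1](C#N)=[C:3]1C#N`. C9-C3 forms and C2-C1 forms, so a ring closes, and the ring of the product has five members. The triple bond between C9 and N5 is drawn as a double bond in the product, and so is the triple bond C3-C1.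

How did the forecaster go from there to numbers? The forecaster reasoned that the highest filled orbital of partner A would sit mainly on the methylene carbon, which is probably a mistake, since in a simple nitrile ylide like this one that orbital is usually largest at the other end, C9. It reasoned that the two cyano groups would pull down the empty orbital of partner B. The forecaster concluded that donation from C2 into the alkyne should be the main interaction, so that C2-C1 should be the tighter of the two contacts at the saddle point. C9-C3 was expected to be the longer one, since on the same premise the forecaster thought C9 the weaker nucleophilic end, though it is probably the stronger, and thought the ethyl group would hold it back. With such a match of orbitals the forecaster expected a small electronic barrier. It reasoned that the entropy price would be paid in forming the complex, so that only the bending of two linear molecules should remain to pay. The transition state was expected to be early, with the alkyne hardly rehybridised and the forming bonds long.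

Now to the calculation, beginning with the geometry. The reacting atoms form a ring of five atoms at the saddle point, and the vibration that carries the system over it is a single imaginary frequency of 139i cm-1. Where does the bond at the ethyl-bearing carbon stand? The optimised structure has C9-C3 at 2.47 Å at the transition state. On this distance, the forecast of 2.65 Å for C9-C3 is 0.18 Å longer than the calculated value. And the bond at the methylene end? Here you find C2-C1 at 2.70 Å. The forecast of 2.25 Å for C2-C1 is 0.45 Å shorter than the calculated value. Side by side, C2-C1 at the transition state, 2.70 Å, is longer than C9-C3, 2.47 Å. The forecast that C2-C1 would be the tighter of the two contacts does not hold.

Lengths are one measure, and bond orders are another. A word on terms: by bond order is meant the Wiberg bond order in the IAO basis, by charge the IAO charge, at B3LYP-D3(BJ)/def2-SVP. Counted this way, the bond order of C9-C3 at the transition state, 0.15, and that of C2-C1, 0.13, are about the same. How far along is each of the two? C9-C3 has made 9% of its change in bond order at the transition state, and C2-C1 has made 9% of its change in bond order. What of the bonds that were already there? The saddle point shows a C3-C1 bond order of 2.35 and a C9-N5 bond order of 2.13. As to where the saddle point lies on the way from reactants to product, the blind forecast that the transition state would be early holds: the saddle point is early.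

Which way does charge flow? Look at the frontier orbitals, where the gap from the HOMO of partner A to the LUMO of partner B at B3LYP-D3(BJ)/def2-SVP, 2.0 eV, is smaller than the gap from the HOMO of partner B to the LUMO of partner A at B3LYP-D3(BJ)/def2-SVP, 9.0 eV. In the charges themselves, partner A has given up 0.27 e of charge at the transition state.

That leaves the energies, and you need a convention for them: the level is M06-2X/def2-TZVP//B3LYP-D3(BJ)/def2-SVP in the gas phase and the energies are given in free energy (low modes after Grimme, 1 atm), unless something else is named; a barrier is counted from the complex of the two partners. What does it cost to bend the two molecules? Computed separately, the electronic distortion energy of partner B at B3LYP-D3(BJ)/def2-SVP in the gas phase, 3.7 kcal/mol, is smaller than that of partner A, 6.2 kcal/mol. Against this stands an electronic interaction energy of -18.0 kcal/mol between the two distorted partners at the transition state at B3LYP-D3(BJ)/def2-SVP in the gas phase. At the far end of the path lies the ring, with a -86.2 kcal/mol reaction energy in free energy (low modes after Grimme, 1 atm) between the minima at the two ends of the path at M06-2X/def2-TZVP//B3LYP-D3(BJ)/def2-SVP in the gas phase. And how high is the climb out of the complex? The saddle point stands at a 1.2 kcal/mol barrier in free energy (low modes after Grimme, 1 atm) above the complex of the two partners at M06-2X/def2-TZVP//B3LYP-D3(BJ)/def2-SVP in the gas phase. For this last item, the blind forecast of 7.0 kcal/mol for the barrier in free energy (low modes after Grimme, 1 atm) above the complex of the two partners at M06-2X/def2-TZVP//B3LYP-D3(BJ)/def2-SVP in the gas phase lies 5.8 kcal/mol over the calculated value.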